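Follow the step drawn below from the reactant end of its path to the product end, and state where its transition state lies and how high its barrier stands.

Start with the atoms that react. In the reactant `C[Si-:1](C)[S@H+:2]CCc1ccc(Br)cc1`, Si1 carries two methyl groups and a formal negative charge, and it has three neighbours: the two methyl carbons and S2. S2 carries a formal positive charge and also has three neighbours: Si1, H2 and a methylene carbon. That methylene carbon begins a two-carbon chain, and the chain ends in a benzene ring with a bromine atom para to it.

The reaction as drawn is `C[Si-:1](C)[S@H+:2]CCc1ccc(Br)cc1>>C[SiH:1](C)[S:2]CCc1ccc(Br)cc1`. The product `C[SiH:1](C)[S:2]CCc1ccc(Br)cc1` has Si1 bonded to both methyl groups, S2 and the former H2, four neighbours in all, and neither Si1 nor S2 bears a formal charge. S2 keeps its chain and now has two neighbours. The methyl groups, the chain and the ring are drawn alike on both sides. Two bonds change in the drawing: Si1-H2 forms and S2-H2 breaks. Si1 is the atom that takes up H2, and S2 is the atom that gives it up. The atoms Si1 and S2 remain joined on both sides as drawn.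

As drawn, from left to right, this step is a shift of a hydrogen from sulfur to silicon in the Lewis adduct of a silylene with a single thiol molecule, the second half of the insertion into the S-H bond, computed in the gas phase.

Now the path. Here the level is B3LYP-D3(BJ)/def2-SVP in the gas phase, energies are told in electronic energy and a barrier is measured from the minimum at the reactant end of the path, save where something else is named. Throughout, by bond order is meant the Wiberg bond order in the IAO basis. The path has a single stage.

The atom to look at is H2: the point at 28% of the stretch of the path in which the bonds change has an electronic energy at B3LYP-D3(BJ)/def2-SVP in the gas phase of 4.7 kcal/mol above the minimum at the reactant end of the path, with 2.07 Å for Si1-H2 (bond order 0.16), 1.40 Å for S2-H2 (0.80).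

Where does the transition state lie? The transition state is reached at 69% of the stretch of the path in which the bonds change. Judged by how far the bond changes have come, the transition state is late.

How high does it stand? In the calculation the step has a barrier of 6.7 kcal/mol above the minimum at the reactant end of the path, in electronic energy at B3LYP-D3(BJ)/def2-SVP in the gas phase. Beside it stands a barrier of 11.5 kcal/mol above the minimum at the reactant end of the path, in electronic energy at ωB97M-V/def2-TZVP//B3LYP-D3(BJ)/def2-SVP in the gas phase.

Then S2-H2 is the bond to look at: the point at 92% of the stretch of the path in which the bonds change has an electronic energy at B3LYP-D3(BJ)/def2-SVP in the gas phase of 2.4 kcal/mol above the minimum at the reactant end of the path, with 1.52 Å for Si1-H2 (bond order 0.80), 1.99 Å for S2-H2 (0.14).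

From the point at 92% of that stretch the energy has 58.9 kcal/mol yet to fall to the minimum at the product end of the path. The calculation gives a reaction energy that comes to -56.5 kcal/mol between the minima at the two ends of the path, in electronic energy at B3LYP-D3(BJ)/def2-SVP in the gas phase.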